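In `C/[N:9]=[N+:7](\C)[N-:1]c1ccccc1.C[C:4]#[CH:6]>>C[N:9]1[N:7](C)[N:1](c2ccccc2)[C:4](C)=[CH:6]1` the bonds to be made are N9-C6 and N1-C4, and no bond is drawn as breaking. The three nitrogens form a chain: N9 at one end carries a methyl group, N7 in the middle carries another methyl group and the formal positive charge, and N1 at the other end carries the phenyl group and the formal negative charge. In the alkyne, C4 carries a methyl group and C6 is the terminal carbon. The phenyl-bearing nitrogen N1 thus joins the methyl-bearing carbon C4, and N9 joins the terminal carbon C6. N9-N7 drops to a single bond, and the triple bond C6-C4 becomes a double bond in the product, which holds a five-membered ring of N9, N7, N1, C4 and C6. As drawn, from left to right, this step is a 1,3-dipolar cycloaddition of an azimine to an alkyne.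

The calculation locates the saddle point and the minima on both sides at B3LYP-D3(BJ)/def2-SVP, and at the saddle point the reacting atoms form a ring of five atoms. Every other level named below is a single point on those geometries. How high is the barrier to this ring closure? How far does that number differ from level to level, and what becomes of the reaction energy?

In this discussion, energies are given in electronic energy at B3LYP-D3(BJ)/def2-SVP in the gas phase, unless something else is named, and a barrier is counted from the separated molecules. Reaching the saddle point from the two reactants takes a barrier in electronic energy above the separated molecules at B3LYP-D3(BJ)/def2-SVP in the gas phase that comes to 11.3 kcal/mol. The opening single point on these structures returns a barrier in electronic energy above the separated molecules at B3LYP/6-31G(d)//B3LYP-D3(BJ)/def2-SVP in the gas phase that comes to 18.7 kcal/mol. Next in the series, with a different basis set, stands a barrier in electronic energy above the separated molecules at B3LYP/def2-SVP//B3LYP-D3(BJ)/def2-SVP in the gas phase that comes to 19.7 kcal/mol. The remaining single point yields a barrier in electronic energy above the separated molecules at ωB97M-V/def2-TZVP//B3LYP-D3(BJ)/def2-SVP in the gas phase that comes to 16.0 kcal/mol.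

Now the two ends of the path, reactants and product. The geometry's own level has a -63.9 kcal/mol reaction energy in electronic energy between the separate, relaxed molecules of the two sides at B3LYP-D3(BJ)/def2-SVP in the gas phase. The opening single point has a -55.3 kcal/mol reaction energy in electronic energy between the separate, relaxed molecules of the two sides at B3LYP/6-31G(d)//B3LYP-D3(BJ)/def2-SVP in the gas phase. The next one has a -56.2 kcal/mol reaction energy in electronic energy between the separate, relaxed molecules of the two sides at B3LYP/def2-SVP//B3LYP-D3(BJ)/def2-SVP in the gas phase, and the remaining one has a -63.8 kcal/mol reaction energy in electronic energy between the separate, relaxed molecules of the two sides at ωB97M-V/def2-TZVP//B3LYP-D3(BJ)/def2-SVP in the gas phase.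

Back at the saddle point, each single point can be set beside the level of the geometry. Taking them in the same order, set against B3LYP-D3(BJ)/def2-SVP, B3LYP/6-31G(d)//B3LYP-D3(BJ)/def2-SVP raises the barrier, counted from the separated molecules, by 7.4 kcal/mol, both in electronic energy in the gas phase. For the next one, set against B3LYP-D3(BJ)/def2-SVP, B3LYP/def2-SVP//B3LYP-D3(BJ)/def2-SVP raises the barrier, counted from the separated molecules, by 8.3 kcal/mol, both in electronic energy in the gas phase. And for the remaining one, set against B3LYP-D3(BJ)/def2-SVP, ωB97M-V/def2-TZVP//B3LYP-D3(BJ)/def2-SVP raises the barrier, counted from the separated molecules, by 4.7 kcal/mol, both in electronic energy in the gas phase.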